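What barrier does each of the two fragmentations of `Fc1cc(F)cc([C:4]2=[CH:7][C@H:3]3[CH:1]=[CH:9][C@@H:5]2O3)c1` have, and how do their transition states differ?

The difluorophenyl group sits on C4, a carbon joined by a double bond to C7. C4 is bonded to the bridgehead C5, and C7 to the bridgehead C3. A second two-carbon bridge, C9 and C1, also carries a double bond and links C5 to C3, with hydrogen alone on its two carbons. The third bridge is the oxygen atom, bonded to both C3 and C5. Either two-carbon bridge can leave as an alkyne, and the atoms that stay behind close with the oxygen to a furan ring.

Path 1 is `Fc1cc(F)cc([C:4]2=[CH:7][C@@H:3]3O[C@H:5]2[CH:9]=[CH:1]3)c1>>Fc1cc(F)cc(-[c:4]2[cH:7][cH:3]o[cH:5]2)c1.[CH:1]#[CH:9]`. Here C3-C1 and C5-C9 break, C1 and C9 depart as `C#C`, and the aryl group stays on C4 in `Fc1cc(F)cc(-c2ccoc2)c1`. Path 2 is `Fc1cc(F)cc([C:4]2=[CH:7][C@@H:3]3O[C@H:5]2[CH:9]=[CH:1]3)c1>>Fc1cc(F)cc([C:4]#[CH:7])c1.o1[cH:3][cH:1][cH:9][cH:5]1`. Here C3-C7 and C5-C4 break, C4 and C7 depart with the aryl group as `C#Cc1cc(F)cc(F)c1`, and C3, C1, C9 and C5 close with the oxygen to the unsubstituted ring `c1ccoc1`. Each path breaks two bonds and forms none.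

The forecaster reasoned that the aryl group would decide the question. It reasoned that in path 2 the aryl ring on the departing carbon C4 could delocalize the unsaturation developing there. In path 1 the same ring would be a spectator to the bonds that break. The forecaster argued that the bare alkyne of path 1 would be a high-energy fragment, and that the aryl alkyne of path 2 would gain conjugation. The forecaster expected that path 2 would have the lower barrier.

Barriers are counted from the reactant at its lowest located minimum; unless something else is named they are given in electronic energy, in the gas phase, at ωB97M-V/def2-TZVP//B3LYP-D3(BJ)/def2-SVP. Now the comparison of the two paths: the blind forecast that path 2 would have the lower barrier does not hold: the barrier in electronic energy above the reactant at its lowest located minimum at ωB97M-V/def2-TZVP//B3LYP-D3(BJ)/def2-SVP in the gas phase on path 2, 41.5 kcal/mol, and that on path 1, 41.6 kcal/mol, are about the same. Set side by side, the barrier in electronic energy above the reactant at its lowest located minimum at ωB97M-V/def2-TZVP//B3LYP-D3(BJ)/def2-SVP in the gas phase of path 1 and that of path 2 lie 0.1 kcal/mol apart, which counts as about the same. Path 2 and path 1 lie too close to name a winner.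

The transition states come next. By bond order is meant the Wiberg bond order in the IAO basis, by charge the IAO charge, at B3LYP-D3(BJ)/def2-SVP. On the position along each path, the transition state is central in both paths. The bonds to the unsubstituted bridge are the ones that break in path 1: C3-C1 has made 63% of its change in bond order at the transition state of path 1, and C5-C9 has made 57% of its change in bond order. In path 2 the bonds in question are those to the aryl-bearing bridge: C5-C4 has made 71% of its change in bond order at the transition state of path 2, and C3-C7 has made 47% of its change in bond order. C5-C4 is the bond at the aryl-bearing carbon, and C3-C7 the bond at its unsubstituted neighbour. At the transition state of path 2, C5-C4 is further along than C3-C7.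

Charge is the other measure, taken at the bridgeheads and then on the departing carbons. The two paths are about the same in the charge on C3 and the charge on C5, all at the transition state. The carbons that depart as the bare alkyne carry -0.21 e on C9 at the transition state of path 1 and -0.22 e on C1. The departing pair with the aryl group on it shows -0.06 e on C4 at the transition state of path 2 and -0.20 e on C7.

Each path ends in a different pair of separate molecules. The reaction energy in electronic energy between the separate, relaxed molecules of the two sides at ωB97M-V/def2-TZVP//B3LYP-D3(BJ)/def2-SVP in the gas phase on path 1, 16.2 kcal/mol, is higher than that on path 2, 14.9 kcal/mol. A second reading of the two barriers completes the answer: the barrier in electronic energy above the reactant at its lowest located minimum at B3LYP-D3(BJ)/def2-SVP in the gas phase on path 1, 36.8 kcal/mol, is higher than that on path 2, 35.0 kcal/mol.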